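Bonds to make and break, by label, in `C=C[N:5]=[N+:6]=[N-:9].C[C:3]#[C:1]C(F)F>>C=C[n:5]1[n:6][n:9][c:1](C(F)F)[c:3]1C`: N5-C3 and N9-C1 have to be made, and none is drawn as broken. As drawn, from left to right, this step is a 1,3-dipolar cycloaddition of an azide to an alkyne.

Notes on the partners. The azide `C=C[N:5]=[N+:6]=[N-:9]` is a chain of three nitrogens, N5, N6 and N9, with a vinyl group on N5. As drawn, N6 carries the formal plus charge and N9 the formal minus charge. The alkyne `C[C:3]#[C:1]C(F)F` is unsymmetrical: C3 and C1 are the two carbons of the triple bond, C3 with a methyl group and C1 with a difluoromethyl group. That gives the pairing to keep straight: the vinyl-bearing end of the azide, N5, bonds to the methyl-bearing carbon C3, and the bare end, N9, bonds to the difluoromethyl-bearing carbon C1. The product `C=C[n:5]1[n:6][n:9][c:1](C(F)F)[c:3]1C` has one new five-membered ring, made of three adjacent nitrogens and two adjacent carbons. N5 now bears the vinyl group and C3 inside the ring, while N6 and N9 bear no substituent.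

Electronic energies in the gas phase, barriers from the complex of the two partners; both levels on geometries from B3LYP-D3(BJ)/def2-SVP. Between B3LYP-D3(BJ)/def2-SVP and ωB97M-V/def2-TZVP this step's barrier moves by +4.8 kcal/mol: from 18.6 kcal/mol to 23.4 kcal/mol. In its class 93 steps are computed alike, median move +3.9 kcal/mol; eight of ten of those steps lie between +3.0 kcal/mol and +5.0 kcal/mol: this step lies inside that span. The rule to carry over to a next step of this class computed alike: barrier at B3LYP-D3(BJ)/def2-SVP plus the class's median gives the barrier at ωB97M-V/def2-TZVP, within 1.1 kcal/mol for eight of ten or more of the steps counted. Before anything is added, this step's two barriers stand 4.8 kcal/mol apart; once the median is added the distance is 0.9 kcal/mol (the sum: 22.5 kcal/mol): within the allowance. The 93 steps counted include this step.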